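`C[C:9](=[O:3])[O:4][CH2:1][CH2:5]CCl>>C[C:9]([OH:3])=[O:4].ClC[CH:5]=[CH2:1]`

`C[C:9](=[O:3])[O:4][CH2:1][CH2:5]C(F)(F)F>>C[C:9]([OH:3])=[O:4].FC(F)(F)[CH:5]=[CH2:1]`

The two reactions drawn here belong to one class: read from left to right, each is an ester pyrolysis (syn elimination of an acid from a carboxylic or carbonic ester).

One group separates the two structures: the 3-chloropropyl member carries a chloromethyl group on C5, and the 3,3,3-trifluoropropyl member carries a trifluoromethyl group on that same atom. Apart from this group, the two reactants are identical. Each is an acetate ester, in which the carbonyl carbon C9 bears a methyl group, the carbonyl oxygen O3 and the ester oxygen O4. O4 links C9 to the methylene carbon C1, and C1 is bonded to C5, which also bears the hydrogen H5. The reaction is the same in both members. H5 passes from C5 to O3: H5-O3 forms and H5-C5 breaks. C1-O4 breaks in the same step. C5-C1 rises to a double bond, O4-C9 rises to a double bond, and C9-O3 drops to a single bond. At the transition state, the reacting atoms form a ring of six atoms. The changed group therefore stands directly on a reacting atom, and no bond inside it forms or breaks. Both members give acetic acid; the alkene is allyl chloride from the 3-chloropropyl member and trifluoropropene from the 3,3,3-trifluoropropyl member.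

The two barriers have one kind of zero: the reactant at its lowest located minimum; a gap is called only where it is larger than 1.0 kcal/mol; one set of geometries, from B3LYP-D3(BJ)/def2-SVP, serves both levels; all barriers here are electronic energies in the gas phase.

The 3-chloropropyl member comes to a barrier of 54.4 kcal/mol at M06-2X/def2-TZVP, the 3,3,3-trifluoropropyl member to one of 51.6 kcal/mol: the 3,3,3-trifluoropropyl member has the lower one, by 2.8 kcal/mol.

For the 3-chloropropyl member the barrier at ωB97M-V/def2-TZVP is 52.2 kcal/mol, for the 3,3,3-trifluoropropyl member it is 49.4 kcal/mol: the 3,3,3-trifluoropropyl member has the lower one, by 2.8 kcal/mol.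

The barriers move by -2.2 kcal/mol for the 3-chloropropyl member and by -2.2 kcal/mol for the 3,3,3-trifluoropropyl member between M06-2X/def2-TZVP and ωB97M-V/def2-TZVP; the gap, the 3,3,3-trifluoropropyl member's barrier less the 3-chloropropyl member's, stays at -2.8 kcal/mol: no move, to the tenth.

With 154 pairs of 164 reactions of this class counted, the same change of level moves a barrier by 2.5 kcal/mol in the median and a pair's gap by 0.3 kcal/mol, sizes without sign; eight of ten gaps move by 0.8 kcal/mol or less; where the gap is called at M06-2X/def2-TZVP, in 100 pairs, the order holds at ωB97M-V/def2-TZVP in 98, turns in none and is too close to call in 2; the count holds this pair too.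

Where a further pair of the class comes in, take the gap at M06-2X/def2-TZVP as the estimate of the gap at ωB97M-V/def2-TZVP, usually to within 0.8 kcal/mol; a barrier by itself moves by 2.5 kcal/mol in the median, at least twice as far as a gap (0.3 kcal/mol); what is counted is how the change of level carries through a pair, not the error of either level.

Worked on this pair: a move of 0.0 kcal/mol, within the 0.8 kcal/mol that eight of ten keep; the 3,3,3-trifluoropropyl member has the lower barrier at M06-2X/def2-TZVP and at ωB97M-V/def2-TZVP alike: the order holds.

How often such an estimate holds was counted on some computed cases of the class; for further cases it may hold less often.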